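Which bonds have to be made and broken in `CC[C:7]#[N+:5][CH2-:2].CC(=O)O[CH:4]=[CH2:6]>>CC[C:7]1=[N:5][CH2:2][C@@H:4](OC(C)=O)[CH2:6]1`, and what can its barrier teach me about a further step of this kind?

As drawn, from left to right, this step is a 1,3-dipolar cycloaddition of a nitrile ylide to an alkene.

Start with the bonds. Two have to be made, C7-C6 and C2-C4, and no bond is broken outright. In the same step C6-C4 drops to a single bond, and the carbon-nitrogen triple bond of the ylide becomes a double bond. Now look at the partners one at a time. The nitrile ylide carries a formal negative charge on C2, its methylene end, and a formal positive charge on N5, which is triply bonded to C7. C7 bears an ethyl group. The alkene is vinyl acetate: C6 is its unsubstituted methylene end, and C4 bears one hydrogen and the oxygen of the acetate group. The product is an uncharged five-membered ring, and C4 in it is a stereocentre of one drawn configuration.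

The structures are the gas-phase ones throughout, and a solvent model is laid on them in single-point calculations; the barriers told here are electronic energies, all at B3LYP-D3(BJ)/def2-SVP; the zero of every barrier is the separated molecules. From the gas phase to a conductor-like polarizable continuum model of toluene this step's barrier goes from 3.1 kcal/mol to 3.8 kcal/mol; that makes a shift of +0.7 kcal/mol. Among the steps counted for the class, 166 in all, a median shift of +1.0 kcal/mol is found, and a span of +0.5 kcal/mol to +1.5 kcal/mol for eight of ten; this step belongs to those counted and lies within that span. Should a further step of the class come up, the estimate of the barrier in the conductor-like model of toluene is the value in the gas phase plus 1.0 kcal/mol, in most cases within 0.5 kcal/mol, the farthest that the span runs from its median; the margin is as wide as the shift scatters in the class and says nothing of a model's accuracy. This step's barrier by the rule is 3.1 kcal/mol plus 1.0 kcal/mol, which is 4.1 kcal/mol; the calculation in the conductor-like model of toluene gives 3.8 kcal/mol, and that leaves 0.3 kcal/mol, inside the margin; without the 1.0 kcal/mol of the rule the gap is 0.7 kcal/mol.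

How often such an estimate holds was counted on some computed cases of the class; for further cases it may hold less often.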